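The forecaster saw the structures and the list of bonds that change, and no computed energy, length or charge. In the reactant `C/[N:8]=[C:4](\C)[O:5][c:6]1ccc(OC)cc1`, O5 joins the ring carbon C6 to C4. C4 carries a methyl group and a double bond to N8, and N8 carries a methyl group of its own. A methoxy group stands para to O5 on the ring. In the product `COc1cc[c:6]([N:8](C)[C:4](C)=[O:5])cc1`, N8 sits on C6 and C4 carries a double bond to O5. C6-N8 forms, C6-O5 breaks, O5-C4 rises to a double bond and C4-N8 drops to a single bond.

What should drive the height of the barrier? The forecaster reasoned that the lone pair of N8 would attack C6 while C6-O5 would break. It reasoned that the ring would act as the electrophile in one concerted substitution. Negative charge should build in the ring during the attack. The para methoxy group should push electron density into the ring and should make that charge harder to place. The forecaster judged that the tight geometry around C4 would keep N8 poorly aligned with the axis of the breaking bond. The forecaster reasoned from these two burdens to a figure for the barrier.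

What should the transition state look like? The forecaster expected both changing bonds to be stretched to a similar degree. It reasoned that C6-N8 would be somewhat longer than C6-O5, since it pictured nitrogen as the larger atom with a bond only partly made. The forecaster concluded that near-symmetric bond orders would make the transition state central.

What kind of path does the calculation find? The path has a single stage, and its saddle point has a single imaginary frequency of 634i cm-1. The motion in that mode divides between the two bonds at the ring carbon: C6-N8 makes up 40% of the stretching of the two forming and breaking bonds in the imaginary mode, and C6-O5 makes up 60% of the stretching of the two forming and breaking bonds in the imaginary mode.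

Where do those two bonds stand? For the forming bond the optimised structures have C6-N8 at 1.43 Å at the product end of the path and C6-N8 at 1.87 Å at the transition state. The forecast of 1.95 Å for C6-N8 came out 0.08 Å too long, which counts as a hit. The breaking bond runs from C6-O5 at 1.38 Å at the reactant end of the path to C6-O5 at 1.75 Å at the transition state. For this second distance, the forecast of 1.85 Å for C6-O5 came out 0.10 Å too long, which counts as a hit.

The bond orders are of Wiberg's kind, in the IAO basis and the charges are IAO charges, at B3LYP-D3(BJ)/def2-SVP. How far have the bonds come at the saddle point? The two bonds at the ring carbon show a bond order of 0.49 for C6-N8 at the transition state and a bond order of 0.53 for C6-O5. The two bonds of the chain from oxygen to nitrogen show a bond order of 1.29 for O5-C4 and a bond order of 1.56 for C4-N8. C6-N8 has made 48% of its change in bond order, and C6-O5 has made 45% of its change in bond order. The two forming and breaking bonds have made 46% of their change in bond order on average. Turning to the look of the transition state, the blind forecast that the transition state would be central holds: the saddle point is central.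

Where does the charge go on the two atoms that compete for the ring? On the oxygen side the path runs from O5 with a charge of -0.33 e at the reactant end of the path to O5 with a charge of -0.41 e at the transition state. On the nitrogen side it runs from N8 with a charge of -0.33 e at the reactant end of the path to N8 with a charge of -0.24 e at the transition state.

How high is the climb, and how do the two ends of the step compare? Unless something else is named, an energy here is an enthalpy at PBE0-D3(BJ)/def2-SVP on geometries from B3LYP-D3(BJ)/def2-SVP in the gas phase, and a barrier is counted from the reactant at its lowest located minimum. The two ends are separated by a reaction energy in enthalpy between the separate, relaxed molecules of the two sides at PBE0-D3(BJ)/def2-SVP//B3LYP-D3(BJ)/def2-SVP in the gas phase that comes to -22.8 kcal/mol.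

What does a surrounding continuum do to the climb? Going from the gas phase to the SMD (solvation model based on density) continuum model of acetonitrile at B3LYP-D3(BJ)/def2-SVP, in electronic energy, lowers the barrier, counted from the reactant at its lowest located minimum, by 1.9 kcal/mol. For the second continuum, going from the gas phase to the SMD (solvation model based on density) continuum model of toluene at B3LYP-D3(BJ)/def2-SVP, in electronic energy, lowers the barrier, counted from the reactant at its lowest located minimum, by 1.3 kcal/mol.

Now the climb itself. With the saddle point and the minima on both sides kept as optimised at B3LYP-D3(BJ)/def2-SVP, the barrier in enthalpy above the reactant at its lowest located minimum in the gas phase comes to 41.5 kcal/mol at B3LYP-D3(BJ)/def2-SVP, 41.7 kcal/mol at B3LYP/6-31G(d), 40.2 kcal/mol at PBE0-D3(BJ)/def2-TZVP, 42.5 kcal/mol at ωB97M-V/def2-TZVP and 40.7 kcal/mol at PBE0-D3(BJ)/def2-SVP. As to its height, the blind forecast of 42.0 kcal/mol for the barrier in enthalpy above the reactant at its lowest located minimum at PBE0-D3(BJ)/def2-SVP//B3LYP-D3(BJ)/def2-SVP in the gas phase came out 1.3 kcal/mol too high, which counts as a hit.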